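`[CH:5]#[N+:8][NH-:3].C[C:9](C)=[CH:4]OC(F)(F)F`

Notes to self on this pair. Both reactions share the small partner `[CH:5]#[N+:8][NH-:3]`, in which C5 is tied to N8 and N8 to N3, and both use an alkene whose C9 end carries two methyl groups. The reaction as drawn, here for the trifluoromethoxy member, is `[CH:5]#[N+:8][NH-:3].C[C:9](C)=[CH:4]OC(F)(F)F>>C[C:9]1(C)[CH:5]=[N:8][NH:3][C@@H:4]1OC(F)(F)F`. Reading it off: C5 bonds to C9, N3 bonds to C4, and a ring of five atoms closes, running C5, N8, N3, C4, C9. The alkene bond C9-C4 drops to a single bond, and the triple bond C5-N8 of the drawing ends as a double bond.

The one thing that differs is the group on C4. In `C[C:9](C)=[CH:4]OC(F)(F)F` it is trifluoromethoxy, attached through oxygen; in `C[C:9](C)=[CH:4]CC#N` it is cyanomethyl, attached through a methylene carbon. The change sits directly on a reacting atom: C4 is one end of the new N3-C4 bond. Its neighbour C9 takes the other new bond, C5-C9.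

What I want to know: how high is the barrier for each group? What charge does C4 carry at the transition state? Do the two new bonds get as far in one member as in the other? Where does each reaction end?

Start with the barrier. The setting, unless another is named: electronic energy, ωB97M-V/def2-TZVP//B3LYP-D3(BJ)/def2-SVP, the gas phase, with a barrier measured from the separated molecules. In the calculation, going from the cyanomethyl member to the trifluoromethoxy member raises the barrier in electronic energy above the separated molecules at ωB97M-V/def2-TZVP//B3LYP-D3(BJ)/def2-SVP in the gas phase by 2.6 kcal/mol, from 9.4 kcal/mol to 12.0 kcal/mol.

Now the transition states themselves. The charges are IAO charges and the bond orders are of Wiberg's kind, in the IAO basis, at B3LYP-D3(BJ)/def2-SVP. As for their place on the path, the transition state is early in both members. The atom to check is C4, the carbon holding the changed group. What charge does it carry there? Computed side by side, the charge on C4 at the transition state of the cyanomethyl member, -0.16 e, is more negative than that at the transition state of the trifluoromethoxy member, 0.01 e.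

And the other reacting atoms, C5, N3 and C9, along with the progress of N3-C4 and C5-C9? For these, the two members are about the same in the mean share of their change in bond order that the two forming bonds have made, the charge on C5, the charge on N3, the charge on C9 and the synchronicity, all at the transition state.

Where does the step end? Each member closes its ring, giving `CC1(C)C=NN[C@@H]1OC(F)(F)F` and `CC1(C)C=NN[C@H]1CC#N`. Comparing the two ends, the reaction energy in electronic energy between the separate, relaxed molecules of the two sides at ωB97M-V/def2-TZVP//B3LYP-D3(BJ)/def2-SVP in the gas phase for the trifluoromethoxy member, -70.9 kcal/mol, is lower than that for the cyanomethyl member, -68.4 kcal/mol.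

Last, a second look at the two barriers: the barrier in electronic energy above the separated molecules at B3LYP-D3(BJ)/def2-SVP in the gas phase for the cyanomethyl member, 5.4 kcal/mol, is lower than that for the trifluoromethoxy member, 8.6 kcal/mol.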